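Start with what you can read off this drawing: `C=C[C:2]#[N+:6][O-:3].CCOC(=O)[C:1]#[CH:9]>>C=C[c:2]1[n:6][o:3][cH:9][c:1]1C(=O)OCC`. On the left, C2 carries a vinyl group and is triply bonded to N6, which carries O3. N6 bears a positive formal charge and O3 a negative one. In the other partner, C1 carries the ethyl ester group, while C9 at the far end of the triple bond carries a hydrogen. What has to change? C2-C1 forms and O3-C9 forms, so a ring of five atoms closes.

The step drawn here, read from left to right, is a 1,3-dipolar cycloaddition of a nitrile oxide to an alkyne.

What would you expect from the structures alone? The forecaster reasoned that the ester would lower the alkyne's empty orbital and speed attack by the oxygen end of the dipole. It reasoned that the vinyl group would slightly dampen the dipole. The forecaster thought distortion of the alkyne would be the main cost. The forecaster expected a barrier below that of an alkyne lacking the ester. The forecaster concluded that trading two pi bonds for two sigma bonds should release energy, and that the new ring should add to it.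

So how high is the barrier? Fix the convention now: the level is ωB97M-V/def2-TZVP//B3LYP-D3(BJ)/def2-SVP in the gas phase, the energies are given in electronic energy and a barrier is counted from the separated molecules, unless something else is named. The calculation gives a barrier that comes to 11.6 kcal/mol above the separated molecules, in electronic energy at ωB97M-V/def2-TZVP//B3LYP-D3(BJ)/def2-SVP in the gas phase.

The blind forecast of 11.0 kcal/mol for the barrier in electronic energy above the separated molecules at ωB97M-V/def2-TZVP//B3LYP-D3(BJ)/def2-SVP in the gas phase lies 0.6 kcal/mol under the calculated value and counts as a hit.

What happens if you keep the structures and change the method? On the geometries optimised at B3LYP-D3(BJ)/def2-SVP, the saddle point's and those of the minima on both sides, the barrier in electronic energy above the separated molecules in the gas phase comes to 7.9 kcal/mol at B3LYP-D3(BJ)/def2-SVP, 12.4 kcal/mol at B3LYP/6-31G(d), 13.3 kcal/mol at M06-2X/6-311+G(d,p) and 11.6 kcal/mol at ωB97M-V/def2-TZVP. Now compare two of those methods with the one that made the geometries. Going from B3LYP-D3(BJ)/def2-SVP to B3LYP/6-31G(d)//B3LYP-D3(BJ)/def2-SVP, in electronic energy in the gas phase, raises the barrier, counted from the separated molecules, by 4.5 kcal/mol. Likewise, going from B3LYP-D3(BJ)/def2-SVP to M06-2X/6-311+G(d,p)//B3LYP-D3(BJ)/def2-SVP, in electronic energy in the gas phase, raises the barrier, counted from the separated molecules, by 5.4 kcal/mol.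

And what happens when a continuum surrounds the molecules? The barrier, counted from the separated molecules, rises by 2.9 kcal/mol on the way from the gas phase into a conductor-like polarizable continuum model of acetonitrile, at B3LYP-D3(BJ)/def2-SVP, in electronic energy. Next, the barrier, counted from the separated molecules, rises by 2.8 kcal/mol on the way from the gas phase into the SMD (solvation model based on density) continuum model of acetonitrile, at B3LYP-D3(BJ)/def2-SVP, in electronic energy. For the other medium, the barrier, counted from the separated molecules, rises by 1.5 kcal/mol on the way from the gas phase into a conductor-like polarizable continuum model of toluene, at B3LYP-D3(BJ)/def2-SVP, in electronic energy. Finally, the barrier, counted from the separated molecules, rises by 2.2 kcal/mol on the way from the gas phase into the SMD (solvation model based on density) continuum model of toluene, at B3LYP-D3(BJ)/def2-SVP, in electronic energy.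

Where does the step lead? The path shows a reaction energy of -78.0 kcal/mol between the minima at the two ends of the path, in electronic energy at B3LYP-D3(BJ)/def2-SVP in the gas phase. Its ends also show a reaction energy of -83.3 kcal/mol between the minima at the two ends of the path, in electronic energy at ωB97M-V/def2-TZVP//B3LYP-D3(BJ)/def2-SVP in the gas phase. The step has a reaction energy of -89.7 kcal/mol between the separate, relaxed molecules of the two sides, in electronic energy at ωB97M-V/def2-TZVP//B3LYP-D3(BJ)/def2-SVP in the gas phase. The blind forecast of -75.0 kcal/mol for the reaction energy in electronic energy between the separate, relaxed molecules of the two sides at ωB97M-V/def2-TZVP//B3LYP-D3(BJ)/def2-SVP in the gas phase lies 14.7 kcal/mol over the calculated value.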